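`C=[C:2](N)[N:1](N)[C:8](=O)[OH:6]`

Notes to self on a step that splits one molecule into two. On N1 of the reactant sit an amino group and a carboxyl group, with C8 as the carboxyl carbon and O6 as its hydroxyl oxygen, and the neighbouring C2 bears a second amino group and a methylene end: `C=[C:2](N)[N:1](N)[C:8](=O)[OH:6]>>C=[C:2](N)[OH:6].N[N:1]=[C:8]=O`. In this step, as in every member of its class, a carbon-oxygen bond forms, a carbon-nitrogen bond breaks, a carbon-oxygen bond breaks and a carbon-nitrogen single bond becomes a double bond; the members are steps that start from one molecule, all from two public data sets and recomputed here. The sorting looks at the changing bonds and at which of them share an atom, at nothing beyond in the molecule; the members hold up to 10 non-hydrogen atoms. The reactant, `C=[C:2](N)[N:1](N)[C:8](=O)[OH:6]`, is an open chain with no ring as drawn, and N1 is its branch point, bonded to C2, C8 and an amino nitrogen. C2 is an alkene carbon, and C8 is a carbonyl carbon. One bond forms and two break. C2-O6 forms, N1-C2 breaks, C8-O6 breaks, and N1-C8 rises to a double bond. O6 and its hydrogen change partner, from C8 to C2. At the saddle point, C2, N1, C8 and O6 form a ring of four atoms. New in the alkene product, `C=[C:2](N)[OH:6]`, is the hydroxyl group on C2, where N1 stood in the reactant. New in the other product, `N[N:1]=[C:8]=O`, an isocyanate, is the double bond between N1 and C8, which leaves N1 bearing only the amino group and C8 with two double bonds, one to N1 and one to its oxygen. B3LYP-D3(BJ)/def2-SVP, gas phase, for energies, geometries and harmonic frequencies alike; in this class one molecule passes through the saddle point, and both barriers count from the minimum at the reactant end of the path. Vibrations keep half a quantum each even at absolute zero: the zero-point energy; its change on the way to the saddle point goes into the barrier. For this step the calculation gives 80.2 kcal/mol in electronic energy and 76.6 kcal/mol with zero-point energy: its correction is -3.6 kcal/mol. 134 of this class's steps give a median correction of -3.2 kcal/mol; their middle four fifths span -4.0 kcal/mol to -2.3 kcal/mol; the step told here lies inside that range. A margin of 0.9 kcal/mol around the electronic barrier less 3.2 kcal/mol took in at least four in five of these steps: keep it for a further step. Here: 80.2 kcal/mol less 3.2 kcal/mol leaves 77.0 kcal/mol, against 76.6 kcal/mol computed: 0.4 kcal/mol apart, inside the margin.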